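Start with what hangs on the reacting atoms. The nitrone `CC(C)(C)/[CH:8]=[N+:9](/C)[O-:6]` carries a tert-butyl group on C8, a methyl group on N9, and a formal negative charge on O6 next to the formally positive N9. The alkyne `FC(F)(F)[C:3]#[CH:2]` has a trifluoromethyl group on C3 and only a hydrogen on C2. The three-atom unit C8, N9, O6 and the two alkyne carbons close a five-membered ring in the product, and the alkyne can go in either way round.

The fork, as drawn. On the substituted carbon at oxygen path, C8-C2 forms and O6-C3 forms, giving `CC(C)(C)[C@@H:8]1[N:9](C)[O:6][C:3](C(F)(F)F)=[CH:2]1`, with the trifluoromethyl group on the ring carbon next to oxygen. On the substituted carbon at carbon path, C8-C3 forms and O6-C2 forms, giving `CC(C)(C)[C@H:8]1[N:9](C)[O:6][CH:2]=[C:3]1C(F)(F)F`, where the trifluoromethyl carbon is bonded to the carbon that bears the tert-butyl group. On both paths C8-N9 drops to a single bond, and the alkyne triple bond is drawn as a double bond in the ring.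

What would one expect from the structures alone? The forecaster reasoned that the trifluoromethyl group should polarise the alkyne and that O6 would lean toward bonding to C2. It thought that this pull should be small, since the group was thought to act by induction only. The forecaster argued that joining C8 to C3 would press the tert-butyl and trifluoromethyl groups against each other across the new bond. The forecaster expected that putting the trifluoromethyl group beside oxygen would avoid this and that C2 would reach C8 with less trouble. The forecaster judged that the substituted carbon at oxygen path would have the lower barrier, by a small margin.

Convention for every energy in these notes: the level is ωB97M-V/def2-TZVP//B3LYP-D3(BJ)/def2-SVP in the gas phase and the energies are given in electronic energy, unless something else is named; a barrier is counted from the separated molecules. As to which barrier sits where, the blind forecast that the substituted carbon at oxygen path would have the lower barrier does not hold: the barrier in electronic energy above the separated molecules at ωB97M-V/def2-TZVP//B3LYP-D3(BJ)/def2-SVP in the gas phase on the substituted carbon at carbon path, 10.0 kcal/mol, is lower than that on the substituted carbon at oxygen path, 11.2 kcal/mol. The blind forecast of 1.5 kcal/mol for the gap by which the substituted carbon at oxygen path would lie below the other, both barriers taken in electronic energy above the separated molecules at ωB97M-V/def2-TZVP//B3LYP-D3(BJ)/def2-SVP in the gas phase, came out 2.7 kcal/mol too large.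

Verdict from the calculation: the substituted carbon at carbon path is favoured over the substituted carbon at oxygen path, of the paths computed, and the barrier in electronic energy above the separated molecules at ωB97M-V/def2-TZVP//B3LYP-D3(BJ)/def2-SVP in the gas phase of the substituted carbon at carbon path lies 1.2 kcal/mol below that of the substituted carbon at oxygen path.

Now the transition states themselves; in each, the reacting atoms form a ring of five atoms. A note on the measure: the bond orders are of Wiberg's kind, in the IAO basis, at B3LYP-D3(BJ)/def2-SVP. With the trifluoromethyl carbon going to oxygen, C8-C2 has made 29% of its change in bond order at the transition state of the substituted carbon at oxygen path, and O6-C3 has made 25% of its change in bond order. With the alkyne turned round, C8-C3 has made 27% of its change in bond order at the transition state of the substituted carbon at carbon path, and O6-C2 has made 29% of its change in bond order. In the calculation, O6-C2 and C8-C3 are about equally far along at the transition state of the substituted carbon at carbon path. On position along the path, the transition state is early in both paths. Setting the two saddle points side by side, the two paths are about the same in the mean share of their change in bond order that the two forming bonds have made and the synchronicity, all at the transition state.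

What about the product side? For the two ring products, the reaction energy in electronic energy between the separate, relaxed molecules of the two sides at ωB97M-V/def2-TZVP//B3LYP-D3(BJ)/def2-SVP in the gas phase on the substituted carbon at oxygen path, -56.4 kcal/mol, is higher than that on the substituted carbon at carbon path, -58.6 kcal/mol.

Finally a check at the level of the geometries themselves: the barrier in electronic energy above the separated molecules at B3LYP-D3(BJ)/def2-SVP in the gas phase on the substituted carbon at oxygen path, 6.8 kcal/mol, is higher than that on the substituted carbon at carbon path, 4.7 kcal/mol.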